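Student: When propyne takes two hydrogens from ethane-1,2-diamine, where along the path does the transition state lie, and how high is it?

Tutor: Let us start with what the drawings show. The acceptor is `C[C:2]#[CH:7]`. Its atom C2 bears a methyl group, and its partner in the triple bond, C7, is the terminal carbon and bears one hydrogen. The other molecule is `N[CH2:4][CH2:3]N`. Here C4 and C3 are neighbours joined by a single bond, and each of them bears an amino group. The products are `C[CH:2]=[CH2:7]` and `N/[CH:4]=[CH:3]/N`. Comparing the two sides tells us what must happen. C2-H4 forms and C7-H3 forms, while H4-C4 breaks and H3-C3 breaks. C4-C3 rises to a double bond. The triple bond C2-C7 is drawn as a double bond in the product. The reacting atoms form a ring of six atoms at the transition state.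

Now for what somebody would say who sees only these drawings. The forecaster reasoned that a cyclic array of this kind would pass through one saddle point with no intermediate, so it expected a path in one stage. The forecaster thought that the bonds to hydrogen on the diamine should be costly to break. It reasoned that the amino groups on C3 and C4 would ease that cost through their lone pairs. The forecaster judged that the reaction should give out or take up little energy overall, and it therefore expected a central transition state. On the sequence, the forecaster argued that the methyl group would stabilise radical-like character on C2. It reasoned that H3 would therefore attach to the terminal, more open C7 before H4 reaches C2.

With that said, we can walk the path. Two conventions come before any number: energies are given in electronic energy at B3LYP-D3(BJ)/def2-SVP in the gas phase, unless something else is named, and a barrier is counted from the complex of the two partners; and charges are IAO charges and bond orders are Wiberg bond orders in the IAO basis.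

Look at where H4 and H3 stand close to the reactant end of the stretch: at 3% of the stretch of the path in which the bonds change the electronic energy at B3LYP-D3(BJ)/def2-SVP in the gas phase is 22.2 kcal/mol above the complex of the two partners, with C2-H4 at 1.84 Å (bond order 0.06), C7-H3 at 1.94 Å (0.05), H4-C4 at 1.12 Å (0.88), H3-C3 at 1.09 Å (0.90).

The next place to look is the top of the profile, and again the thing to watch is each hydrogen between its old carbon and its new one: at 46% of that stretch the energy is 44.1 kcal/mol, with C2-H4 at 1.34 Å (bond order 0.47), C7-H3 at 1.55 Å (0.32), H4-C4 at 1.39 Å (0.45), H3-C3 at 1.25 Å (0.62). As for the saddle point, the transition state comes at 46% of the stretch of the path in which the bonds change. On its position, the blind forecast that the transition state would be central holds: judged by how far the bond changes have come, the transition state is central. The forecast that the path would run in one stage holds: the path runs in one stage.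

What about the two hydrogens relative to each other? The calculation says that at the transition state, H4-C4 and C2-H4 are about equally far along, and likewise at the transition state, H3-C3 and C7-H3 are about equally far along. As to the sequence of the two new bonds, the blind forecast that C7-H3 would change before C2-H4 along the path has the numbers leaning against it: they put C2-H4 ahead at the transition state, though not by enough on every measure for a firm call.

Finally your question on the height. The path's own profile yields a barrier in electronic energy above the complex of the two partners at B3LYP-D3(BJ)/def2-SVP in the gas phase that comes to 44.1 kcal/mol. Single points on the same geometries give a barrier in electronic energy above the complex of the two partners at ωB97M-V/def2-TZVP//B3LYP-D3(BJ)/def2-SVP in the gas phase that comes to 52.7 kcal/mol. Concerning the height, the blind forecast of 42.0 kcal/mol for the barrier in electronic energy above the complex of the two partners at B3LYP-D3(BJ)/def2-SVP in the gas phase lies 2.1 kcal/mol under the calculated value.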